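`[CuH:5]<-1(<-[C:4]2N(CCN2c2c(C)cc(C)cc2C)c2c(cc(cc2C)C)C)<-[CH2:2]=[CH:1]1CS(c1nnc(s1)-c1cc(OC)c(OC)c(c1)OC)(=O)=O`

On both sides of the step the Cu5-C4 link stays in place, and C1 keeps a side chain that ends in a sulfonyl-linked aromatic ring bearing a trimethoxyphenyl group. The step reads: `[CuH:5]<-1(<-[C:4]2N(CCN2c2c(C)cc(C)cc2C)c2c(cc(cc2C)C)C)<-[CH2:2]=[CH:1]1CS(c1nnc(s1)-c1cc(OC)c(OC)c(c1)OC)(=O)=O>>[Cu:5]([C@H:1]([CH3:2])CS(=O)(c1sc(-c2cc(OC)c(OC)c(OC)c2)nn1)=O)<-[C:4]1N(CCN1c1c(C)cc(C)cc1C)c1c(C)cc(cc1C)C`. The step is the shift of a hydride from copper to the end carbon of a bound alkene. In the starting complex Cu5 holds H5 and C4, and it holds the alkene C1-C2 side-on. The ligands on Cu5 at the start include a dimesityl imidazolidinylidene carbene. The nitrogens of that ring flank C4, and a saturated carbon bridge joins them. In the alkene, C2 is the terminal methylene carbon and C1 is the methine carbon with the side chain. In the drawing C2-H5 forms, and Cu5-H5 and Cu5-C2 break. After the step Cu5 sits on C1 as a metal alkyl, C2 is a methyl group that holds the former H5, and C1 is drawn as a stereocentre.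

Two matters remain open in the drawing. Which end of the alkene takes H5, and did the calculation choose that end? The direction of addition was set by the drawing and not found by the calculation, and the direction with Cu5 on C2 is not covered here. Does any other group of the molecule enter the search? No other reactive group of the molecule was tried. The neural network potential OrbMol v2 gave the energies and coordinates; OrbMol v2 approximates ωB97M-V/def2-TZVPD, and a small network trained at this level on like steps corrected geometries and energies alike.

The shape at the saddle point comes next. Has H5 left Cu5 by then? Cu5-H5 passes from 1.56 Å before the step to 1.59 Å in the transition structure. How far has H5 still to travel on its way to C2? At the transition state C2-H5 stands at 1.60 Å. Does C2 let go of the metal as H5 arrives? Before the step Cu5-C2 is 2.00 Å, at the transition state 2.01 Å. What happens to the alkene link, and does the carbene stay on copper? C1-C2 is 1.39 Å before the step and 1.45 Å at the saddle, and at the saddle point Cu5-C4 is 1.91 Å. Bond lengths at the end are left out, as too few were checked.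

What remains is the energy of the passage. Barriers count from the first minimum, as gas-phase electronic energy. The step carries a 9.8 kcal/mol barrier. The barrier comes from one starting conformer. Does the step run downhill overall? The second minimum sits 20.6 kcal/mol below the first, and the profile also holds a barrier of 30.4 kcal/mol for the way back. The complex was taken as a singlet throughout. Zero-point energy is not part of the electronic energies, and a hydrogen moves in this step. This is one step of the cycle, from a complex taken as already formed.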